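Bonds to make and break, read straight off `Cl[C:2]#[N+:9][O-:6].COC(=O)C1=CC(=O)[CH:7]=[CH:8]C1=O>>COC(=O)C1=CC(=O)[C@H:7]2[O:6][N:9]=[C:2](Cl)[C@H:8]2C1=O`: C2-C8 and O6-C7 are the two that form, and no bond breaks outright as drawn. As drawn, from left to right, this step is a 1,3-dipolar cycloaddition of a nitrile oxide to an alkene.

The nitrile oxide is `[O-:6][N+:9]#[C:2]Cl`, a chain of C2, N9 and O6. C2 carries a chlorine and no hydrogen, and is triply bonded to N9. N9 has a formal plus charge and O6 a formal minus charge, and O6 is singly bonded to N9 on both sides of the reaction as drawn. The alkene is `COC(=O)C1=CC(=O)[CH:7]=[CH:8]C1=O`, a benzoquinone: a six-membered ring with two carbonyl groups para to each other and two ring carbon-carbon double bonds. The double bond that reacts is C8-C7, and C7 and C8 each bear one hydrogen and each are bonded to a ring carbonyl carbon. The other ring double bond carries the methyl ester group on one of its carbons and a hydrogen on the other. The ester-bearing carbon is bonded to the carbonyl carbon attached to C8, and the hydrogen-bearing carbon to the carbonyl carbon attached to C7. So the chlorine-bearing C2 bonds to C8, and O6 bonds to C7. C2-N9 goes from a triple to a double bond, and C8-C7 drops to a single bond.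

New in `COC(=O)C1=CC(=O)[C@H:7]2[O:6][N:9]=[C:2](Cl)[C@H:8]2C1=O` is a five-membered ring of C7, O6, N9, C2 and C8, fused to the six-membered ring through C7-C8. C2 now bears chlorine and a double bond to N9, C7 bears O6 and hydrogen, C8 bears C2 and hydrogen, and the formal charges are gone.

Gas phase, electronic energies, barriers from the complex of the two partners; the geometries come from B3LYP-D3(BJ)/def2-SVP. From the separated molecules this step's barrier at M06-2X/def2-TZVP reads 9.0 kcal/mol; they first bind to a complex 6.8 kcal/mol below them, and from that complex the barriers here are counted. The barrier of this step: 15.8 kcal/mol at M06-2X/def2-TZVP; 12.3 kcal/mol at ωB97M-V/def2-TZVP; the move, -3.5 kcal/mol. Of its class 1,474 steps are computed alike: for them that move has a median of -2.7 kcal/mol, and eight of ten lie between -3.3 kcal/mol and -1.8 kcal/mol: this step lies under the lower end of that span. For a next step of this class computed alike: add the class's median to the barrier at M06-2X/def2-TZVP and allow for 0.9 kcal/mol: in eight of ten or more of these steps the sum lay that near the barrier at ωB97M-V/def2-TZVP. For this step too the sum came within the allowance: 13.1 kcal/mol, 0.8 kcal/mol from its barrier at ωB97M-V/def2-TZVP; that allowance is the span's longer side: a step can lie beyond the nearer end of the span and within the allowance; with nothing added the two barriers lie 3.5 kcal/mol apart; this step is itself among the 1,474 steps counted.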